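Which bonds have to be made and broken in the step `C1CO[B:3]([CH2:2][CH:8]=[CH2:5])O1.c1coc([CH:1]=[O:7])n1>>c1coc([C@H:1]([CH2:5][CH:8]=[CH2:2])[O:7][B:3]2OCCO2)n1`, and what does each side of it hold?

C5-C1 and B3-O7 have to be made, and C2-B3 has to be broken. The step drawn here, read from left to right, is an allylboration of an aldehyde.

On the left stands `[CH2:5]=[CH:8][CH2:2][B:3]1OCCO1`, an allyl boronic ester: B3 stands in a five-membered ring with two oxygens and two carbons, and its third substituent is the allyl group, attached through the methylene carbon C2. In that chain C2 is joined to C8 by a single bond, and C8 carries a double bond to the terminal methylene carbon C5. The partner is `[O:7]=[CH:1]c1ncco1`, an aldehyde. Its carbonyl carbon C1 has a double bond to O7, one hydrogen, and a bond to the carbon of an oxazole ring that lies between the ring nitrogen and the ring oxygen.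

On the right stands one molecule, `[CH2:2]=[CH:8][CH2:5][C@H:1]([O:7][B:3]1OCCO1)c1ncco1`, a borate ester. The new bond C5-C1 joins the terminal methylene carbon of the allyl group to the former carbonyl carbon, and the new bond B3-O7 joins boron to the former carbonyl oxygen. C2-B3 is lost, and C2 is now the terminal methylene carbon of the chain. C8-C2 rises to a double bond, C5-C8 drops to a single bond, and O7-C1 drops to a single bond. C1 now carries four different groups, namely O7, C5, a hydrogen and the oxazole ring, and it is drawn with one defined configuration. B3 carries O7 and the two oxygens of its ring. C5 is now a methylene carbon between C1 and C8.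

One set of geometries, optimised at B3LYP-D3(BJ)/def2-SVP, serves both levels; reaction energies are differences between the separate, relaxed molecules of the two sides; electronic energies in the gas phase are used throughout. The reaction energy of this step is -42.5 kcal/mol at B3LYP-D3(BJ)/def2-SVP, -37.2 kcal/mol at B3LYP-D3(BJ)/def2-TZVP: the reaction energy shifts by +5.3 kcal/mol. Among the 98 steps counted for this class, the median shift is +6.1 kcal/mol, with eight of ten between +5.1 kcal/mol and +6.9 kcal/mol; among those counted, this step lies inside that span. For a further step in this class, the estimate of the reaction energy at B3LYP-D3(BJ)/def2-TZVP is the value at B3LYP-D3(BJ)/def2-SVP plus 6.1 kcal/mol, give or take 1.0 kcal/mol, as far as that span reaches from the median; the margin is on the shift between the two levels alone, not on how accurate either level is. This step by the rule: -42.5 kcal/mol plus 6.1 kcal/mol comes to -36.4 kcal/mol, where B3LYP-D3(BJ)/def2-TZVP gives -37.2 kcal/mol; the difference, 0.8 kcal/mol, is inside the margin.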